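`[BH3-:9][NH3+:4].C[C:3](C)=[N:7]c1cccc(F)c1>>[BH2:9][NH2:4].C[CH:3](C)[NH:7]c1cccc(F)c1`

`[BH3-:9][NH3+:4].CCC[N:7]=[C:3](C)C>>[BH2:9][NH2:4].CCC[NH:7][CH:3](C)C`

As drawn, from left to right, either reaction is a transfer of two hydrogens from an amine borane to an imine.

The single change between the two structures is the group on N7: the 3-fluorophenyl member carries a benzene ring there, with fluorine meta to the ring carbon bonded to N7, and the propyl member carries an unbranched three-carbon chain. N7 is itself a reacting atom, and the varied group stands directly on it. The remaining atoms are common to both members. One reactant is the amine borane, in which N4 bears three hydrogens, H4 among them, and B9 bears three, H9 among them; as drawn, N4 has a formal positive charge and B9 a formal negative one. The other reactant is an imine, in which N7 is doubly bonded to C3 and C3 carries two methyl groups. In both members, H4-N7 and H9-C3 form, while H4-N4 and B9-H9 break. C3-N7 drops to a single bond. One product is the uncharged boron-nitrogen molecule with two hydrogens on B9 and two on N4. The other is a secondary amine, in which N7 bears the former H4 and the varied group, and C3 bears the former H9 and the two methyl groups.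

No lower barrier is named where the two lie within 1.0 kcal/mol; the numbers compared are electronic energies in the gas phase; for either member a barrier is the height above the separated molecules; each structure is the one optimised at B3LYP-D3(BJ)/def2-SVP, whatever the level of its energy. For the 3-fluorophenyl member the barrier at B3LYP-D3(BJ)/def2-SVP is 5.3 kcal/mol, for the propyl member it is 3.8 kcal/mol; the gap is 1.5 kcal/mol, and the lower barrier is the propyl member's. At B3LYP-D3(BJ)/def2-TZVP the calculation gives 10.2 kcal/mol for the 3-fluorophenyl member and 8.2 kcal/mol for the propyl member: the propyl member has the lower barrier, by 2.0 kcal/mol. Between B3LYP-D3(BJ)/def2-SVP and B3LYP-D3(BJ)/def2-TZVP the two barriers move by +4.9 kcal/mol (the 3-fluorophenyl member) and +4.4 kcal/mol (the propyl member); the gap, the propyl member's barrier less the 3-fluorophenyl member's, goes from -1.5 kcal/mol to -2.0 kcal/mol: a move of 0.5 kcal/mol. Taking the counted pairs of the class together, 77 pairs of 79 reactions, 4.7 kcal/mol is the median size of a barrier's move and 0.4 kcal/mol that of a gap's; eight of ten gaps move by 0.9 kcal/mol or less; counted over the 45 pairs whose gap is called at B3LYP-D3(BJ)/def2-SVP: the same order at B3LYP-D3(BJ)/def2-TZVP in 36, the other order in none, too close to call in 9; the count takes in this pair too. Should a further pair of this class come up, what the gap is at B3LYP-D3(BJ)/def2-SVP serves as the estimate at B3LYP-D3(BJ)/def2-TZVP, and eight of ten stay within 0.9 kcal/mol of that; the barriers themselves move at least twice as far: 4.7 kcal/mol in the median against 0.4 kcal/mol; these numbers are on the change of level alone, not on how true either level is. With 0.5 kcal/mol, the move of this pair's gap lies within the allowance of 0.9 kcal/mol; the propyl member has the lower barrier at B3LYP-D3(BJ)/def2-SVP and at B3LYP-D3(BJ)/def2-TZVP alike: the order holds.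

How often such an estimate holds was counted on some computed cases of the class; for further cases it may hold less often.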